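`C[B:8](C)[O:6][C:7](c1cc(F)cc(F)c1)=[CH2:4].[CH2:1]=[O:2]`

We start with the ring in which the bonds change, six atoms on the board: C4, C7, O6, B8, O2 and C1. The reaction in front of us is `C[B:8](C)[O:6][C:7](c1cc(F)cc(F)c1)=[CH2:4].[CH2:1]=[O:2]>>C[B:8](C)[O:2][CH2:1][CH2:4][C:7](c1cc(F)cc(F)c1)=[O:6]`. The step drawn here, read from left to right, is an aldol addition of a boron enolate to an aldehyde over a ring of six in which boron passes from the enolate's oxygen to the aldehyde's. Partner A is `[CH2:4]=[C:7]([O:6][B:8](C)C)c1cc(F)cc(F)c1`, which bears C4, O6, C7 and B8, and partner B is `[CH2:1]=[O:2]`, which bears C1 and O2.

Let us read the drawing atom by atom. In partner A, C4 is a methylene end, C7 bears O6 and an aryl ring with two fluorine atoms, and B8 carries two methyl groups besides O6. In partner B, C1 and O2 make up the carbonyl group. Two bonds form, C4-C1 and B8-O2, and O6-B8 breaks. On the way, C7-O6 rises to a double bond, while C4-C7 and O2-C1 each drop to a single bond.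

That leaves us with open questions. How long are these three bonds at the saddle point? Where between reactant and product does it lie?

The optimised structure is a chair with a single imaginary frequency of 94i cm-1, and it has lengths of 2.67 Å for C4-C1 and 1.68 Å for B8-O2 and 1.48 Å for O6-B8 at the transition state. What moves in that mode? Of the stretching of the three forming and breaking bonds in the imaginary mode, C4-C1 makes up 90%.

Now we need a yardstick for progress: by bond order is meant the Wiberg bond order in the IAO basis, by charge the IAO charge, at B3LYP-D3(BJ)/def2-SVP. How far has each bond come? C4-C1 has made 13% of its change in bond order at the transition state, B8-O2 has made 43% of its change in bond order, and O6-B8 has made 25% of its change in bond order. Turning to the two new bonds, at the transition state, C4-C1 is less advanced than B8-O2: the bond order of B8-O2 at the transition state, 0.56, is larger than that of C4-C1, 0.13. And the place on the path? The saddle point is early, and the three forming and breaking bonds have made 27% of their change in bond order on average at the transition state.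

Which partner gives electrons to the other? Partner B has given up 0.20 e of charge at the transition state, and partner A has taken up 0.20 e of charge at the transition state. We can follow this on the oxygen of partner B, where the calculation has -0.34 e on O2 at the reactant end of the path and then -0.24 e on O2 at the transition state.

Before energies go on the board, we fix the convention: the setting, unless another is named: electronic energy, B3LYP-D3(BJ)/def2-TZVP//B3LYP-D3(BJ)/def2-SVP, the gas phase, with a barrier measured from the separated molecules. What does it cost to bend each partner into shape? The electronic distortion energy of partner A at B3LYP-D3(BJ)/def2-SVP in the gas phase, 23.2 kcal/mol, is larger than that of partner B, 1.8 kcal/mol. On the other side of the ledger stands an electronic interaction energy of -28.3 kcal/mol between the two distorted partners at the transition state at B3LYP-D3(BJ)/def2-SVP in the gas phase.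

How high is the climb? The calculation gives a 1.0 kcal/mol barrier above the separated molecules, in electronic energy at B3LYP-D3(BJ)/def2-TZVP//B3LYP-D3(BJ)/def2-SVP in the gas phase. A second starting point gives a 5.8 kcal/mol barrier above the complex of the two partners, in electronic energy at B3LYP-D3(BJ)/def2-TZVP//B3LYP-D3(BJ)/def2-SVP in the gas phase.

And where does the step end? It closes with a reaction energy of -31.5 kcal/mol between the separate, relaxed molecules of the two sides, in electronic energy at B3LYP-D3(BJ)/def2-TZVP//B3LYP-D3(BJ)/def2-SVP in the gas phase.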